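Two paths leave from the same starting structure, `C[C@@H]1N=NCC=C1C1CC1`. It is a six-membered ring with two neighbouring nitrogen atoms joined by a double bond, a methylene group next to one of them, and one carbon-carbon double bond. In the labelled drawing, `C[C@@H:1]1[N:5]=[N:8][CH2:9][CH:7]=[C:3]1C1CC1`, C1 bears the methyl group and a hydrogen and is bonded to N5. N8 is bonded to C9. C7 and C3 share the double bond, and C3 bears the cyclopropyl group and is bonded to C1.

Both paths lose dinitrogen, `[N:5]#[N:8]`, and open the ring to a chain. The list of changes is the same on each: C1-N5 breaks, C9-N8 breaks, C1-C3 rises to a double bond, C7-C9 rises to a double bond, C3-C7 drops to a single bond, and N8-N5 rises to a triple bond. Written out with labels, the Z-alkene path is `C[C@@H:1]1[N:5]=[N:8][CH2:9][CH:7]=[C:3]1C1CC1>>C/[CH:1]=[C:3](\C1CC1)[CH:7]=[CH2:9].[N:5]#[N:8]` and the E-alkene path is `C[C@@H:1]1[N:5]=[N:8][CH2:9][CH:7]=[C:3]1C1CC1>>C/[CH:1]=[C:3](/C1CC1)[CH:7]=[CH2:9].[N:5]#[N:8]`.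

What differs, then, is the name and the arrangement at the new double bond. The Z-alkene path ends at `[CH2:9]=[CH:7]/[C:3](=[CH:1]/C)C1CC1` and the E-alkene path at `[CH2:9]=[CH:7]/[C:3](=[CH:1]\C)C1CC1`. The atoms are connected in the same order in both, and the two chains differ at C1-C3 and nowhere else. That leaves several questions open. Does either of the two breaking bonds run ahead of the other? How high is each transition state over the shared reactant? Do the two products differ in energy? And what separates the two transition states?

Start with the two breaking bonds, the ones that release dinitrogen from the ring. To follow them, note that by bond order is meant the Wiberg bond order in the IAO basis, by charge the IAO charge, at B3LYP-D3(BJ)/def2-SVP. Does one of them come apart ahead of its partner on the Z-alkene path? At the Z-alkene transition state, C1-N5 and C9-N8 are about equally far along. The same question goes to the other path, and there C9-N8 and C1-N5 are about equally far along at the E-alkene transition state.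

Next come the heights of the two transition states. Energies are given in electronic energy at ωB97M-V/def2-TZVP//B3LYP-D3(BJ)/def2-SVP in the gas phase, unless something else is named, and a barrier is counted from the reactant at its lowest located minimum. Set side by side in the calculation, going from the E-alkene path to the Z-alkene path lowers the barrier in electronic energy above the reactant at its lowest located minimum at ωB97M-V/def2-TZVP//B3LYP-D3(BJ)/def2-SVP in the gas phase by 5.4 kcal/mol, from 18.3 kcal/mol to 12.9 kcal/mol. On these barriers, the Z-alkene path is favoured over the E-alkene path, of the paths computed.

Is a gap of that kind already present between the two ends of the paths? Each path gives its own chain plus dinitrogen, and for these two sides the reaction energy in electronic energy between the separate, relaxed molecules of the two sides at ωB97M-V/def2-TZVP//B3LYP-D3(BJ)/def2-SVP in the gas phase on the E-alkene path, -34.4 kcal/mol, and that on the Z-alkene path, -34.5 kcal/mol, are about the same.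

What, then, of the transition states themselves, seen through their bond changes and the charges on the four atoms that lose a bond to each other? The two paths are about the same in the mean share of their change in bond order that the two breaking bonds have made, the charge on C1, the charge on C9, the charge on N8, the charge on N5 and the synchronicity, all at the transition state.

One last question remains, on the gap in the barriers: how far does it hang on the level? The barrier in electronic energy above the reactant at its lowest located minimum at B3LYP-D3(BJ)/def2-SVP in the gas phase on the E-alkene path, 14.1 kcal/mol, is higher than that on the Z-alkene path, 9.8 kcal/mol.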